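`O[CH:1]=[O:9].N/[CH:7]=[CH:6]\N`

Which of the bonds C7-C1, C6-O9, C6-C7 and C1-O9 have to be made, and which reduced in order, in `O[CH:1]=[O:9].N/[CH:7]=[CH:6]\N>>N[C@H:7]1[C@@H:1](O)[O:9][C@H:6]1N`, and what barrier does the step have?

A carbon-carbon bond forms, a carbon-oxygen bond forms, a carbon-carbon double bond becomes a single bond and a carbon-oxygen double bond becomes a single bond: this pattern the step shares with the other members of its class, steps that start from two molecules, all from a public data set, all recomputed alike. The class takes in which changing bonds share an atom and leaves out all else in a structure; in size the members go up to 10 non-hydrogen atoms.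

One molecule is formic acid: C1 carries a hydrogen and a hydroxyl group besides its double bond to O9. The other is a diaminoethene, drawn with its two amino groups cis across the double bond C6-C7, and C6 and C7 each carry one amino group and one hydrogen. Each of the four reacting atoms starts in a double bond, C1 and O9 in one molecule, C6 and C7 in the other. The carbon of the acid, C1, bonds to C7 of the alkene, the new bond C7-C1. The carbonyl oxygen O9 bonds to C6, the new bond C6-O9. C6-C7 drops to a single bond, and C1-O9 drops to a single bond. The product is an oxetane, a new ring of four atoms that runs C7, C1, O9, C6: C1 now bears two singly bonded oxygens, C6 bears an oxygen and a nitrogen, and C7 bears a nitrogen and two ring carbons.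

Gas phase, electronic energies, barriers from the separated molecules; the geometries come from B3LYP-D3(BJ)/def2-SVP. This step's barrier is 30.2 kcal/mol at B3LYP-D3(BJ)/def2-SVP and 31.3 kcal/mol at ωB97M-V/def2-TZVP: it moves by +1.1 kcal/mol. Over 193 steps of the class, computed alike, that change has a median of +1.0 kcal/mol; its middle eight tenths run from -0.5 kcal/mol to +3.1 kcal/mol: this step lies inside that span. A median move of +1.0 kcal/mol is less than the scatter around it: the allowance counts for more than the median; the barrier at ωB97M-V/def2-TZVP of a next step computed alike is estimated by its barrier at B3LYP-D3(BJ)/def2-SVP with the class's median added, give or take 2.1 kcal/mol: in the class itself that held for eight of ten or more of the steps. If nothing is added, this step's barrier at B3LYP-D3(BJ)/def2-SVP is 1.1 kcal/mol off the one at ωB97M-V/def2-TZVP; once the median is added the distance is 0.1 kcal/mol (the sum: 31.2 kcal/mol): within the allowance. The 193 steps counted include this step.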